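Two molecules face each other: `CC(=O)/[CH:4]=[N+:5](/C)[O-:1]` and `CCO[C:8]#[CH:9]`. In the molecule with the acetyl group, C4 carries that group and a hydrogen, and it is double-bonded to N5. N5 carries a methyl group, a formal positive charge and O1, which has a formal negative charge. In the other molecule, C8 and C9 are joined by a triple bond. C8 bears the ethoxy group and C9 bears a hydrogen.

How can these atoms join? C4 and O1 can add across C8 and C9 in two ways, and each way closes a ring of five atoms. The substituted carbon at carbon path is drawn `CC(=O)/[CH:4]=[N+:5](/C)[O-:1].CCO[C:8]#[CH:9]>>CCO[C:8]1=[CH:9][O:1][N:5](C)[C@@H:4]1C(C)=O`: C4-C8 forms and O1-C9 forms. The substituted carbon at oxygen path is drawn `CC(=O)/[CH:4]=[N+:5](/C)[O-:1].CCO[C:8]#[CH:9]>>CCO[C:8]1=[CH:9][C@H:4](C(C)=O)[N:5](C)[O:1]1`: C4-C9 forms and O1-C8 forms. The two products differ in the ring neighbour of the ethoxy-bearing C8, which is C4 in the one and O1 in the other.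

Which path should have the lower barrier? The forecaster reasoned that the acetyl group would pull electron density out of C4, N5 and O1 and make C4 the electrophilic end. It reasoned that the ethoxy oxygen would push density onto C9 and make C9 the nucleophilic end. The forecaster argued that C8 could carry partial positive charge as O1 closes onto it. The forecaster thought that the rival path would pair C4 with the carbon least inclined to bond to it. It thought that the ethoxy group should end up next to O1 and away from the acetyl-bearing C4. The forecaster judged that the substituted carbon at oxygen path would have the lower barrier, and that the gap would be clear.

The setting, unless another is named: electronic energy, ωB97M-V/def2-TZVP//B3LYP-D3(BJ)/def2-SVP, the gas phase, with a barrier measured from the separated molecules. On the question of the barriers, the blind forecast that the substituted carbon at oxygen path would have the lower barrier holds: the barrier in electronic energy above the separated molecules at ωB97M-V/def2-TZVP//B3LYP-D3(BJ)/def2-SVP in the gas phase on the substituted carbon at oxygen path, 10.6 kcal/mol, is lower than that on the substituted carbon at carbon path, 13.5 kcal/mol. The blind forecast of 5.0 kcal/mol for the gap by which the substituted carbon at oxygen path would lie below the other, both barriers taken in electronic energy above the separated molecules at ωB97M-V/def2-TZVP//B3LYP-D3(BJ)/def2-SVP in the gas phase, came out 2.1 kcal/mol too large.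

What do the two transition states look like? Each has its reacting atoms in a ring of five atoms, and the carbonyl group on C4 is s-trans in both. In the calculation, the substituted carbon at carbon path shows C4-C8 at 2.16 Å and O1-C9 at 2.12 Å at the transition state of the substituted carbon at carbon path. The substituted carbon at oxygen path shows C4-C9 at 2.16 Å and O1-C8 at 2.26 Å at the transition state of the substituted carbon at oxygen path.

Now the two barriers side by side. The barrier in electronic energy above the separated molecules at ωB97M-V/def2-TZVP//B3LYP-D3(BJ)/def2-SVP in the gas phase of the substituted carbon at carbon path lies 2.9 kcal/mol above that of the substituted carbon at oxygen path. The substituted carbon at oxygen path is favoured over the substituted carbon at carbon path, of the paths computed.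

How far have the forming bonds come on each path? The bond orders are of Wiberg's kind, in the IAO basis, at B3LYP-D3(BJ)/def2-SVP. The mean share of their change in bond order that the two forming bonds have made at the transition state of the substituted carbon at oxygen path, 28%, and that at the transition state of the substituted carbon at carbon path, 33%, are about the same. The transition state is early in both paths.

Are the two forming bonds in balance? The synchronicity at the transition state of the substituted carbon at oxygen path, 0.84, is smaller than that at the transition state of the substituted carbon at carbon path, 0.98. At the transition state of the substituted carbon at carbon path, C4-C8 and O1-C9 are about equally far along.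

The products have their own energies: the reaction energy in electronic energy between the separate, relaxed molecules of the two sides at ωB97M-V/def2-TZVP//B3LYP-D3(BJ)/def2-SVP in the gas phase on the substituted carbon at carbon path, -51.9 kcal/mol, is higher than that on the substituted carbon at oxygen path, -61.7 kcal/mol.

A final comparison takes up the two barriers once again: the barrier in electronic energy above the separated molecules at B3LYP-D3(BJ)/def2-SVP in the gas phase on the substituted carbon at oxygen path, 5.7 kcal/mol, is lower than that on the substituted carbon at carbon path, 9.5 kcal/mol.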